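`[CH2:8]=[O+:9][O-:1].c1cc([CH:2]=[CH2:3])cs1>>c1cc([CH:2]2[CH2:8][O:9][O:1][CH2:3]2)cs1`

`[CH2:8]=[O+:9][O-:1].CC(C)(C)[CH:2]=[CH2:3]>>CC(C)(C)[CH:2]1[CH2:8][O:9][O:1][CH2:3]1`

One class holds both reactions shown: taken from left to right as drawn, either one is a 1,3-dipolar cycloaddition of a carbonyl oxide to an alkene.

The single change between the two structures is the group on C2: a 3-thienyl group in the 3-thienyl member, a tert-butyl group in the tert-butyl member. The left-hand side of each reaction holds two molecules. One is the carbonyl oxide, a chain of C8, O9 and O1 with a double bond C8-O9, a positive formal charge on O9 and a negative formal charge on O1. The other is an alkene with the double bond C2-C3, in which C2 carries the group and one hydrogen, and C3 is a methylene end. The right-hand side of each reaction holds one molecule, a five-membered ring of C2, C8, O9, O1 and C3 that carries no formal charges. Two new bonds stand in that ring: C8-C2 forms and O1-C3 forms. The double bonds are gone: C8-O9 drops to a single bond, and C2-C3 drops to a single bond. On both sides the changed group stands directly on C2, an atom whose bonds change: an alkene carbon on the left, a ring carbon bonded to C8 and C3 on the right.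

The four reaction energies are electronic energies, computed at B3LYP-D3(BJ)/def2-SVP; for both members the reaction energy is taken between the separate, relaxed molecules of the two sides, right-hand side less left-hand side; lower means more negative or less positive, and a lower member is named only where the two differ by more than 1.0 kcal/mol; in the solvent model no structure is relaxed again: reactants and products stand as optimised in the gas phase. In the gas phase the 3-thienyl member shows a reaction energy of -64.3 kcal/mol, the tert-butyl member one of -66.7 kcal/mol, so that the tert-butyl member lies 2.4 kcal/mol lower. In a conductor-like polarizable continuum model of toluene the reaction energy of the 3-thienyl member is -61.8 kcal/mol and that of the tert-butyl member -64.8 kcal/mol: a difference of 3.0 kcal/mol, and the tert-butyl member lies lower. Run the tert-butyl member's reaction forwards and the 3-thienyl member's backwards, on paper: the energy of that exchange is the tert-butyl member's reaction energy less the 3-thienyl member's. Putting the conductor-like model of toluene in place of the gas phase shifts the 3-thienyl member's reaction energy by +2.5 kcal/mol and the tert-butyl member's by +1.9 kcal/mol; the difference was -2.4 kcal/mol and becomes -3.0 kcal/mol: a change of 0.6 kcal/mol. From 175 reactions of this class 196 pairs were formed and counted: a reaction energy shifts by 2.3 kcal/mol in the median, a difference by 0.3 kcal/mol (sizes only); eight in ten differences change by 0.6 kcal/mol at most; of 136 pairs with a lower member in the gas phase, that member is still the lower in the conductor-like model of toluene in 130, the other one in none, and the call is too close in 6; this pair is one of the pairs counted for the class. For a pair of the class that was not counted, estimate the difference in the conductor-like model of toluene by the one in the gas phase; eight times out of ten the two lie within 0.6 kcal/mol; the lower member stays the lower in 130 of 136 pairs that can be ranked; a difference changes by 0.3 kcal/mol in the median, a reaction energy on its own shifts by 2.3 kcal/mol: at least twice as much; what is measured is the change of medium, not the error of the continuum model. Held against that rule, this pair's difference changes by 0.6 kcal/mol, within the rule's 0.6 kcal/mol; and the tert-butyl member keeps the lower reaction energy from the gas phase to the conductor-like model of toluene.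

How often such an estimate holds was counted on some computed cases of the class; for further cases it may hold less often.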